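Notes to self on the amino-shift ring closure. Start from the drawings. The reactant is `C=C(N)C/C=C(\N)O`, with labels `C=[C:3](C/[CH:2]=[C:8](\N)O)[NH2:1]`. One end of the chain holds a terminal methylene group on C3, and C3 also bears the amino nitrogen N1. A methylene link joins C3 to C2. C2 is drawn doubly bonded to C8, and C8 holds an amino group and a hydroxyl group of its own.

The product is `C=C1C[C@H]1C(N)(N)O`, with labels `C=[C:3]1C[C@H:2]1[C:8](N)(O)[NH2:1]`. Reading the two side by side: C3-C2 forms, and C3, the methylene link and C2 are then a ring of three carbons, with the outer methylene group still on C3. N1 leaves its carbon: C3-N1 breaks and C8-N1 forms. C8 ends up with two amino groups and the hydroxyl group. C8-C2 drops to a single bond. The four reacting atoms C3, C2, C8 and N1 form a ring of four atoms at the transition state.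

How high is the climb for a swap like this, and what can be said of it from related cases alone? What makes the related cases one class?

The members of the class share this much: C3-C2 and C8-N1 form, C3-N1 breaks, and C8-C2 changes its bond order, from one reactant molecule, in the RGD1 data set, computed anew at B3LYP-D3(BJ)/def2-SVP. Nothing else is shared by rule. The numbers of the class are counted over the 32 reactions of this class from the RGD1 data set that we have computed anew, each with a path of our own that joins its two ends.

Convention for the energies, noted once: unless something else is named, an energy here is an electronic energy at ωB97M-V/def2-TZVP on geometries from B3LYP-D3(BJ)/def2-SVP in the gas phase, and a barrier is counted from the minimum at the reactant end of the path. Over that set the count yields a median barrier of the class of 79.4 kcal/mol in electronic energy above the minimum at the reactant end of the path. That median is the anchor; it is not this reaction's barrier. The spread around it is marked at one end by a 10th-percentile barrier of the class of 65.1 kcal/mol. At the other end stands a 90th-percentile barrier of the class of 103.4 kcal/mol. The same set has a median reaction energy of the class of 41.6 kcal/mol in electronic energy.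

What does the card say for my case? Here the class card's estimate of 79.5 kcal/mol for the barrier in electronic energy above the minimum at the reactant end of the path at ωB97M-V/def2-TZVP//B3LYP-D3(BJ)/def2-SVP in the gas phase, made without this reaction, came out 0.2 kcal/mol too high. How reliable is such an estimate over the whole set? The leave-out test yields a mean absolute error of 11.9 kcal/mol for the card's own estimate of the barrier in electronic energy (the median of the other members), each member left out in turn.

Now the case's own numbers. For this reaction the calculation finds a barrier of 79.3 kcal/mol in electronic energy above the minimum at the reactant end of the path at ωB97M-V/def2-TZVP//B3LYP-D3(BJ)/def2-SVP in the gas phase. The two ends of the path are separated by a reaction energy of 19.1 kcal/mol in electronic energy between the minima at the two ends of the path at ωB97M-V/def2-TZVP//B3LYP-D3(BJ)/def2-SVP in the gas phase.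

Lengths. For the new bond to nitrogen the class has a median C8-N1 length of 1.89 Å at the transition states of the class, with a 90th-percentile C8-N1 length of 2.05 Å. The card's estimates for my three bonds, in turn. For the carbon-carbon bond, the class card's estimate of 1.62 Å for C3-C2 at the transition state, made without this reaction, came out 0.13 Å too short. For the new bond to nitrogen, the class card's estimate of 1.90 Å for C8-N1 at the transition state, made without this reaction, came out 0.31 Å too long. For the old bond to nitrogen, the class card's estimate of 1.61 Å for C3-N1 at the transition state, made without this reaction, came out 0.06 Å too short. The optimised saddle point itself has C3-C2 at 1.75 Å and C8-N1 at 1.59 Å and C3-N1 at 1.67 Å at the transition state. Between the two bonds to N1, C8-N1 at the transition state, 1.59 Å, is shorter than C3-N1, 1.67 Å.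

How far along are the bonds? A note on terms: by bond order is meant the Wiberg bond order in the IAO basis, at B3LYP-D3(BJ)/def2-SVP. On that measure, at the transition state, C3-N1 is less advanced than C3-C2. Likewise, at the transition state, C3-N1 is less advanced than C8-N1. Where on the path does the saddle point lie? By the calculation, this is a late transition state.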